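`O=c1o[cH:2][c:5](C(F)(F)F)[cH:7][cH:3]1.[CH:1]#[CH:9]>>O=C1O[C@@H:2]2[C:5](C(F)(F)F)=[CH:7][C@H:3]1[CH:1]=[CH:9]2`

`O=c1o[cH:2][c:5](C(F)(F)F)[cH:7][cH:3]1.CS[C:1]#[CH:9]>>CS[C:1]1=[CH:9][C@@H:2]2OC(=O)[C@H:3]1[CH:7]=[C:5]2C(F)(F)F`

Taken from left to right as drawn, the one reaction is a Diels-Alder reaction of a 2-pyrone with an alkyne and so is the other.

One group separates the two reactions: the hydrogen on C1 in the hydrogen member is a methylthio group in the methylthio member. On the left-hand side of each reaction stand two molecules: the pyrone, with a trifluoromethyl group on C5, and the alkyne, with C1 and C9 joined by a triple bond. In the hydrogen member, each alkyne carbon bears a hydrogen; in the methylthio member, C9 bears a hydrogen and C1 bears the sulfur of the methylthio group. On the right-hand side of each reaction stands one bicyclic molecule: a six-membered carbon ring spanned by a bridge of one oxygen and one carbonyl carbon. The right-hand side has two bonds that the left-hand side has not, C3-C1 and C2-C9. C3 is the ring carbon next to the carbonyl carbon, and C2 is the ring carbon next to the ring oxygen. No bond between two atoms is gone. With the pyrone drawn with double bonds at C5-C2 and C3-C7, those two drop to a single bond and C7-C5 rises to a double bond, while C1-C9 is a double bond on the right-hand side. The methylthio group stands on C1 on both sides. Its sulfur is bonded directly to an atom whose bonds change: an end of the triple bond on the left-hand side, and on the right-hand side a carbon of the C1-C9 double bond that also carries the new bond to C3.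

Both reaction energies are defined alike: the difference between the separate, relaxed molecules of the two sides, with the left-hand side subtracted; lower means further towards the negative; at 1.0 kcal/mol or less apart, two reaction energies are too close to call; what is compared throughout is the reaction energy at B3LYP-D3(BJ)/def2-SVP in the gas phase; the four numbers rest on the structures optimised at B3LYP-D3(BJ)/def2-SVP, on which the harmonic frequencies are computed at the same level; free energy is meant at 298.15 K, with each molecule as an ideal gas at 1 atm; two molecules end as one in both reactions: translation and rotation are given up for vibration, a loss of entropy that the free energy counts and the electronic energy does not. The hydrogen member's reaction energy in electronic energy amounts to -39.7 kcal/mol, the methylthio member's to -42.2 kcal/mol; the methylthio member's reaction energy is the lower of the two, by 2.5 kcal/mol. The reaction energies in free energy are -23.3 kcal/mol (the hydrogen member) and -23.6 kcal/mol (the methylthio member); the two differ by 0.3 kcal/mol: too close to call. Subtracting the hydrogen member's reaction energy from the methylthio member's gives the energy of a formal exchange: the methylthio member's reaction forwards, the hydrogen member's backwards. The hydrogen member's reaction energy shifts by +16.4 kcal/mol between electronic energy and free energy; the methylthio member's shifts by +18.6 kcal/mol: the difference goes from -2.5 kcal/mol to -0.3 kcal/mol, a change of 2.2 kcal/mol. From 315 reactions of this class 533 pairs were formed and counted: the median sizes are 17.9 kcal/mol for the shift of a reaction energy and 0.6 kcal/mol for the change of a difference; in eight pairs out of ten the change stays at 1.9 kcal/mol or less; 414 pairs can be ranked in electronic energy, and in free energy the ranking is unchanged in 359, reversed in 2 and lost, as too close, in 53; this pair is part of that count. On a further pair from this class, take the difference in free energy to be its value in electronic energy: within 1.9 kcal/mol of that value eight times out of ten; the lower member stays the lower in 359 of 414 pairs that can be ranked; single reaction energies are shifted at least twice as much, 17.9 kcal/mol against 0.6 kcal/mol in the median; the 1.9 kcal/mol reflects how the differences scatter, not how accurate the harmonic treatment is. The rule, applied to this pair, misses by 2.2 kcal/mol, outside the 1.9 kcal/mol allowed; in electronic energy the lower reaction energy belongs to the methylthio member; in free energy the call is too close.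

How often such an estimate holds was counted on some computed cases of the class; for further cases it may hold less often.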